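Study note, drawing first: `C=[C:2](NC)[NH:4]C.N=[CH2:8]>>C=[CH:2]NC.[H]/N=[CH:8]\[NH:4]C`. The steps classed with this one are steps that start from two molecules, taken from a public data set and computed anew; they share one pattern of bonds with it: a carbon-hydrogen bond forms, a carbon-nitrogen bond forms, a carbon-hydrogen bond breaks and a carbon-nitrogen bond breaks. Of a structure only the changing bonds, and which of them have an atom in common, decide on membership; 9 non-hydrogen atoms is the largest member's size.

Groups at the reacting atoms in `C=[C:2](NC)[NH:4]C`: C2 is an alkene carbon, double-bonded to a methylene end and carrying two nitrogens, an unlabelled methylamino nitrogen and N4. N4 is the nitrogen of the second methylamino group, so it bears a methyl group and one hydrogen besides its bond to C2. The partner `[CH2:8]=N` is an imine with an unsubstituted nitrogen: C8 is double-bonded to that nitrogen and carries two hydrogens, one of which is H8. Four atoms do the work, C2, N4, C8 and H8, and at the saddle point they form a ring of four atoms. On the alkene side, N4-C2 breaks and C2-H8 forms. On the imine side, C8-H8 breaks and N4-C8 forms. New in `C=[CH:2]NC` is the hydrogen on C2, which bears it beside the methylene end and the remaining methylamino group. New in `[H]/N=[CH:8]\[NH:4]C` is the methylamino group on C8, which bears it beside the imine nitrogen and one hydrogen.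

On geometries from B3LYP-D3(BJ)/def2-SVP throughout: electronic energies in the gas phase, with barriers from the separated molecules. At B3LYP-D3(BJ)/def2-SVP this step's barrier is 73.8 kcal/mol, at ωB97M-V/def2-TZVP 80.5 kcal/mol: a move by +6.7 kcal/mol. Of its class 60 steps are computed alike: for them that move has a median of +6.6 kcal/mol, and eight of ten lie between +4.9 kcal/mol and +11.8 kcal/mol: this step lies inside that span. For a next step of this class computed alike: add the class's median to the barrier at B3LYP-D3(BJ)/def2-SVP and allow for 5.2 kcal/mol: in eight of ten or more of these steps the sum lay that near the barrier at ωB97M-V/def2-TZVP. If nothing is added, this step's barrier at B3LYP-D3(BJ)/def2-SVP is 6.7 kcal/mol off the one at ωB97M-V/def2-TZVP; adding the median gives 80.4 kcal/mol and leaves 0.1 kcal/mol: within the allowance. The 60 steps counted include this step.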